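`C[C:8](=[CH2:9])[O:1][CH2:2]/[CH:5]=[CH:4]/c1ccccn1`

C9-C4 has to be made and O1-C2 has to be broken in `C[C:8](=[CH2:9])[O:1][CH2:2]/[CH:5]=[CH:4]/c1ccccn1>>C[C:8]([CH2:9][C@H:4](c1ccccn1)[CH:5]=[CH2:2])=[O:1]`. C9 is the methylene end of the enol ether, and C4 is the alkene carbon bearing the nitrogen-containing ring, attached through the ring carbon next to nitrogen. O1 is the ether oxygen, joined to C8 on one side and to the methylene carbon C2 on the other.

How are these atoms connected in the reactant? They lie in one unbranched chain: C9, C8, O1, C2, C5, C4. A double bond stands at each end of it, C9-C8 at one and C5-C4 at the other, and the bond to be broken, O1-C2, stands in the middle. The new bond joins the two ends of this chain, so the step is a Claisen rearrangement of an allyl vinyl ether skeleton.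

What becomes of the double bonds? C8-O1 rises to a double bond and C9-C8 drops to a single bond, which turns the enol ether into a ketone. C2-C5 rises to a double bond and C5-C4 drops to a single bond, which leaves C2 as the methylene end of a new vinyl group. No bond of the nitrogen-containing ring changes.

What does the product carry? C4 bears a hydrogen, the nitrogen-containing ring, the vinyl group through C5, and C9, four different groups, so it is a stereocentre. C9 is a methylene that links C4 to the ketone carbon C8, and the methyl group stays on C8.

What shape do the reacting atoms take on the way? At the transition state they form a ring of six atoms, and its shape is a boat.

How high is that transition state?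

No structure was relaxed in a solvent: each number there rests on single points at the gas-phase geometries and is set against the gas phase; energies are electronic, at B3LYP-D3(BJ)/def2-SVP, the barrier counted from the minimum at the reactant end of the path; 0.5 kcal/mol or less counts as about the same. The calculation assigns this step a barrier of 28.1 kcal/mol in the gas phase. The conductor-like model lowers the barrier by 1.1 kcal/mol in acetonitrile and lowers it by 0.6 kcal/mol in toluene. SMD lowers the barrier by 0.4 kcal/mol in acetonitrile and lowers it by 0.2 kcal/mol in toluene: both count as about the same as in the gas phase. The two continuum models part most for acetonitrile: SMD gives a barrier 0.7 kcal/mol higher than the conductor-like model.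

Charges are IAO charges. The labelled atoms are the oxygen O1 and the carbons C2, C5, C4, C9 and C8 of the chain as drawn: C9-C4 forms, O1-C2 breaks, C8-O1 rises to a double bond, C2-C5 rises to a double bond, C9-C8 drops to a single bond and C5-C4 drops to a single bond. Signs aside, the labelled atoms bear 0.17 e more charge at the transition state than at the reactant end of the path. Of every 100 steps computed alike whose labelled atoms bear over 0.10 e more charge, signs aside, at the transition state, acetonitrile in the conductor-like model lowers the barrier in 64, leaves it about the same in 20 and raises it in 16: this step is one of the 64 with the lower barrier; in SMD acetonitrile leaves this step's barrier about the same.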